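Question: for the step `Clc1ccc(-c2cc[c:4]([N:5]=[N+:3]=[N-:9])[n:2]c2)cc1>>Clc1ccc(-c2cc[c:4]3[n:5][n:3][n:9][n:2]3c2)cc1`, what barrier does each level of theory give, and how far do these numbers differ from level to level?

Answer: one bond has to be made, N2-N9, and as drawn none has to be broken. C4-N5 and N3-N9 stay in place while their computed bond orders change: C4-N5 gains bond order and N3-N9 loses it. The structures show where the new bond comes from. The left side has a six-membered ring in which the ring nitrogen N2 stands next to C4. C4 carries an azide chain, N5, N3 and N9 in that order, with a formal plus charge on N3 and a formal minus charge on N9. A chlorophenyl group on the ring stays as it is on both sides. The chain end N9 closes onto N2, which gives a five-membered ring of C4, N5, N3, N9 and N2, fused to the six-membered ring, and the right side carries no formal charges. The step drawn here, read from left to right, is an azide-tetrazole ring closure.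

The saddle point and the minima on both sides were optimised at B3LYP-D3(BJ)/def2-SVP, and every other level here is a single point on those structures. Three questions are open. How high is the barrier at each level? On which side of zero does the reaction energy lie at each level? How large is the shift of each level against the level of the geometry?

Unless something else is named, an energy here is an electronic energy at B3LYP-D3(BJ)/def2-SVP in the gas phase, and a barrier is counted from the reactant at its lowest located minimum. For the level of the geometry, the calculation finds a 20.8 kcal/mol barrier in electronic energy above the reactant at its lowest located minimum at B3LYP-D3(BJ)/def2-SVP in the gas phase. Three single points come next, always in the same order. The first of them returns a 21.4 kcal/mol barrier in electronic energy above the reactant at its lowest located minimum at M06-2X/6-31G(d)//B3LYP-D3(BJ)/def2-SVP in the gas phase. A second single point on these structures yields a 20.1 kcal/mol barrier in electronic energy above the reactant at its lowest located minimum at PBE0-D3(BJ)/def2-TZVP//B3LYP-D3(BJ)/def2-SVP in the gas phase. The third has a 21.1 kcal/mol barrier in electronic energy above the reactant at its lowest located minimum at ωB97X-D/6-311+G(d,p)//B3LYP-D3(BJ)/def2-SVP in the gas phase.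

Now the two ends of the step, the reactant and the product. The level of the geometry has a reaction energy of 1.8 kcal/mol in electronic energy between the separate, relaxed molecules of the two sides at B3LYP-D3(BJ)/def2-SVP in the gas phase. The first single point comes to a reaction energy of -4.4 kcal/mol in electronic energy between the separate, relaxed molecules of the two sides at M06-2X/6-31G(d)//B3LYP-D3(BJ)/def2-SVP in the gas phase. For the second, the computed value is a reaction energy of -3.8 kcal/mol in electronic energy between the separate, relaxed molecules of the two sides at PBE0-D3(BJ)/def2-TZVP//B3LYP-D3(BJ)/def2-SVP in the gas phase. The third yields a reaction energy of -2.8 kcal/mol in electronic energy between the separate, relaxed molecules of the two sides at ωB97X-D/6-311+G(d,p)//B3LYP-D3(BJ)/def2-SVP in the gas phase.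

Last come the shifts of the barrier, in the same order of levels. Set against B3LYP-D3(BJ)/def2-SVP, M06-2X/6-31G(d)//B3LYP-D3(BJ)/def2-SVP moves the barrier, counted from the reactant at its lowest located minimum, by 0.6 kcal/mol, which counts as about the same, both in electronic energy in the gas phase. For the second single point, set against B3LYP-D3(BJ)/def2-SVP, PBE0-D3(BJ)/def2-TZVP//B3LYP-D3(BJ)/def2-SVP moves the barrier, counted from the reactant at its lowest located minimum, by 0.6 kcal/mol, which counts as about the same, both in electronic energy in the gas phase. Then, for the third, set against B3LYP-D3(BJ)/def2-SVP, ωB97X-D/6-311+G(d,p)//B3LYP-D3(BJ)/def2-SVP moves the barrier, counted from the reactant at its lowest located minimum, by 0.4 kcal/mol, which counts as about the same, both in electronic energy in the gas phase.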